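Begin with what is drawn, and ask what can be read from it before anything is computed: `c12c(cccc2)C(C(=C(C1=O)C[CH:4]=[CH2:2])O)=O.[O-:7][N+:9]#[C:6]c1ccc(cc1)F>>[CH2:2]1[C:6](c2ccc(cc2)F)=[N:9][O:7][C@@H:4]1CC1=C(O)C(c2ccccc2C1=O)=O`

In kind, the step is a cycloaddition of a nitrile oxide to a terminal alkene.

In the substrate, C4 carries the methylene group that joins the alkene to the ring system, and C2 is the terminal carbon of that alkene. In the fluorophenyl nitrile oxide, C6 bears the fluorinated ring and is bonded to N9, and N9 is bonded to O7. On the right, C2-C6 and C4-O7 are new bonds, C2-C4 turns into a single bond, and C6-N9 turns from a triple into a double bond. The product carries a five-membered ring that neither reactant has.

What may be claimed from these drawings? The forecaster had the drawings, the changing bonds, the method and the questions, and no number. The forecaster reasoned that the methylene group would insulate the ring from the alkene. The alkene should then behave like an ordinary alkyl olefin. The forecaster expected the polar nitrile oxide to bind to the quinone part and to its acidic hydroxyl group. The forecaster reasoned that some of this contact would be lost on turning toward the alkene. It thought that bending the nitrile oxide would cost energy as well. Both costs should add to the barrier. The carbon-carbon bond should be the shorter of the two new bonds at the saddle point. The forecaster argued that the alkyl substituent at C4 and the longer reach of the oxygen terminus would hold the carbon-oxygen bond back.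

Those are claims, so each needs its number. The source of both geometries and energies is OrbMol v2 (a neural network potential). The potential approximates ωB97M-V/def2-TZVPD. Energies and geometries both carry a correction from a small network taught on like steps at the potential's target DFT level. For the energies, barriers count from the complex of the two partners, in gas-phase electronic energy. What does the step release as a whole? The calculation returns an energy change of -44.8 kcal/mol from start to end of the path. And how high is the climb to the saddle point? The answer is a barrier of 21.7 kcal/mol. The blind guess of 15.0 kcal/mol for the barrier came out 6.7 kcal/mol too low. A single arrangement and conformer of the partners was followed, and a lower one is not ruled out.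

Height alone says nothing about the structure at the top, so the bonds come next. Bond orders (Wiberg) and charges were computed with GFN2-xTB. The two new bonds at the saddle point show a bond order of 0.26 for C2-C6 in the transition structure and a bond order of 0.16 for C4-O7. What of the bonds that were there in the reactants? The same structure has a bond order of 1.70 for C2-C4 in the transition structure, a bond order of 2.03 for C6-N9 and a bond order of 1.40 for N9-O7. Has charge moved between the partners? Here the substrate has given up electron density at the transition state, and the fluorophenyl nitrile oxide has taken up electron density at the transition state.

Distances remain to be checked, and a yardstick comes first. The finished ring has C2-C6 at 1.51 Å at the path's product end and a C4-O7 distance of 1.45 Å at the product end of the path. Against that, the optimised saddle point shows C2-C6 measuring 2.16 Å at the saddle. The guess of 2.24 Å for C2-C6 lay 0.08 Å too long. The carbon-oxygen contact in that structure is a C4-O7 distance of 2.36 Å in the transition state. The guess of 2.45 Å for C4-O7 ended up 0.09 Å too long.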